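On seeing the structures the forecaster thought of a cycloaddition in a single event, in which a three-atom unit would add across a carbon-carbon double bond. The drawn structures say this much: partner A is `[O-:5][N+:8]#[C:3]Br`, which bears C3, O5 and N8, and partner B is `CO[C:9]1=[CH:1]C(=O)CCC1`, which bears C1 and C9. C3-C9 forms and O5-C1 forms, and a five-membered ring results that shares an edge with the six-membered ketone ring. C9 bears the methoxy group, and C1 stands next to the carbonyl carbon.

How high would the climb be? The forecaster reasoned that C1 should be the nucleophilic end of the double bond and C9 the depleted end. It reasoned that C3 would seek C1 and that O5 would seek C9. The forecaster judged the pairing drawn here to be the reverse of that, so it expected a weakened stabilising interaction between the two molecules. It thought that C9 would be hard to reach on its way to four carbon and oxygen neighbours. The forecaster argued that the loss of conjugation with the carbonyl group at C1 should add to the cost. From all this it expected a barrier above what simple alkenes would need.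

How long would the forming bonds be? The forecaster assumed that the carbon-carbon bond would be the tighter of the two, because it thought the carbon end of the three-atom unit the better acceptor. It expected the difference between the two lengths to be small.

Where on the path would the saddle point lie? The forecaster pictured a mid-sized climb and a strong release of energy on ring closure, and it concluded that the transition state should be central.

Now the geometry. At the optimised saddle point the reacting atoms form a ring of five atoms, and the path runs in one stage. The carbon-carbon contact appears as C3-C9 at 2.16 Å at the transition state. On this distance, the forecast of 2.20 Å for C3-C9 is 0.04 Å longer than the calculated value and counts as a hit.

The carbon-oxygen contact comes next, and the same structure has O5-C1 at 2.28 Å. The forecast of 2.35 Å for O5-C1 is 0.07 Å longer than the calculated value and counts as a hit.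

How much does each molecule pay, and what comes back? A word on conventions: barriers are counted from the complex of the two partners; unless something else is named they are given in electronic energy, in the gas phase, at ωB97M-V/def2-TZVP//B3LYP-D3(BJ)/def2-SVP. Splitting the climb into its parts, the 23.0 kcal/mol of electronic energy to distort partner A, the 10.3 kcal/mol of electronic energy to distort partner B and the electronic interaction energy of -19.1 kcal/mol between them add up to the barrier of 14.2 kcal/mol in electronic energy above the separated molecules at B3LYP-D3(BJ)/def2-SVP in the gas phase.

What does the climb cost from the complex? The calculation finds a barrier in electronic energy above the complex of the two partners at ωB97M-V/def2-TZVP//B3LYP-D3(BJ)/def2-SVP in the gas phase that comes to 23.4 kcal/mol. For this quantity, the blind forecast of 17.0 kcal/mol for the barrier in electronic energy above the complex of the two partners at ωB97M-V/def2-TZVP//B3LYP-D3(BJ)/def2-SVP in the gas phase lies 6.4 kcal/mol under the calculated value.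

How far have the bonds come at that point? Here by bond order is meant the Wiberg bond order in the IAO basis, by charge the IAO charge, at B3LYP-D3(BJ)/def2-SVP. By that measure C3-C9 has made 35% of its change in bond order at the transition state, and O5-C1 has made 26% of its change in bond order. As to the place of the saddle point on the path, the blind forecast that the transition state would be central does not hold: the saddle point is early.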